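The bonds to be made and broken are named by the labels of the reaction as drawn: `COC(OC)/[N:5]=[C:7](\C)[N-:6][N+:4]#[C:8]C>>COC(OC)[n:5]1[c:8](C)[n:4][n:6][c:7]1C`. As drawn, from left to right, this step is a ring closure of an N-imidoyl nitrile imine to a 4H-1,2,4-triazole. On the reactant side, `C[C:8]#[N+:4][N-:6]/[C:7](C)=[N:5]/C(OC)OC`, an open chain runs from N5 through C7, N6 and N4 to C8. C7-N5 is drawn as a double bond, N6-C7 as a single bond and C8-N4 as a triple bond; N4 bears the formal positive charge and N6 the formal negative charge. N5 carries the dimethoxymethyl group, and C7 and C8 each carry a methyl group. On the product side, `COC(OC)[n:5]1[c:8](C)[n:4][n:6][c:7]1C`, stands a neutral molecule with a five-membered ring of three nitrogen and two carbon atoms. The one new bond is C8-N5, which joins the two ends of the chain. No connection of the reactant is gone on the product side; three bonds differ in their drawn order. C7-N5 drops to a single bond. N6-C7 rises to a double bond. The triple bond C8-N4 becomes a double bond. N5 has two bonded neighbours on the reactant side and three on the product side, and the same count holds for C8. The formal charges on N4 and N6 are gone on the product side. Each reaction energy is the difference between the reactant and the product, each at its lowest located minimum: what the product side has, less what the reactant side has; the class is one in which one molecule becomes another; energies, geometries and harmonic frequencies alike come from B3LYP-D3(BJ)/def2-SVP, gas phase; 298.15 K, every species an ideal gas at 1 atm. This step's reaction energy: -54.1 kcal/mol in electronic energy, -49.0 kcal/mol in free energy; the correction is +5.1 kcal/mol. Zero-point energy and thermal enthalpy give +1.6 kcal/mol of the correction, the entropy term +3.5 kcal/mol. Over 14,077 computed steps of every class in which one molecule becomes another (up to 26 non-hydrogen atoms), the correction has a median of 0.0 kcal/mol, and four in five lie between -1.7 kcal/mol and +2.8 kcal/mol; so a step of no known class is estimated by its electronic reaction energy unchanged, with 2.8 kcal/mol as the margin. Within the class, over 33 counted steps, the correction has its median at +4.6 kcal/mol; +4.1 kcal/mol to +6.1 kcal/mol holds four of five; the step told here stands inside that range. To estimate the reaction energy in free energy of a further step of this class, add 4.6 kcal/mol to its electronic reaction energy and allow 1.5 kcal/mol (how far that range reaches from its median); what the margin covers is the correction's spread, not the error of a reaction energy. On this step the coarser rule adds nothing: -54.1 kcal/mol against -49.0 kcal/mol computed, 5.1 kcal/mol apart, outside the coarser rule's margin of 2.8 kcal/mol. The class's rule yields -54.1 kcal/mol plus 4.6 kcal/mol, that is -49.5 kcal/mol, and leaves 0.5 kcal/mol to the computed -49.0 kcal/mol: inside the class's margin of 1.5 kcal/mol; on this step the class's rule is the closer of the two.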